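`COc1cccc(-[n:8]2[n:6][n:4][c:3](C)[n:1]2)c1`

Student: How far along its path does the saddle point of this step lie, and does the step go with its class?

Tutor: Let us begin with what sits on the atoms that react. N8 carries an aryl group, a benzene ring with a methoxy group meta to the point of attachment. C3 carries a methyl group. N1, N4 and N6 carry no substituent. In the ring, N1 stands between N8 and C3, and the other link between those two atoms runs through N6 and N4, with N6 on N8 and N4 on C3.

Here is the reaction as drawn, with the reacting atoms labelled: `COc1cccc(-[n:8]2[n:6][n:4][c:3](C)[n:1]2)c1>>COc1cccc([N-:8][N+:1]#[C:3]C)c1.[N:6]#[N:4]`.

As drawn, from left to right, this step is a loss of dinitrogen from a 2,5-disubstituted tetrazole to a nitrile imine.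

Now take the reactant slowly. It holds a ring of five atoms, four nitrogens and one carbon, with the aryl group and the methyl group as its two substituents. Follow the labels across the arrow. Two bonds of that ring break: C3-N4 and N8-N6. These two breaks free N6 and N4 from the ring as a molecule of their own. In that molecule, dinitrogen, N6-N4 rises to a triple bond.

What remains is an open chain. The aryl group stands at one end, on N8, and the methyl group at the other, on C3, with N1 in the middle. N8 stays bonded to N1, and N1 stays bonded to C3. No bond forms between atoms that were apart in the reactant. In the chain, C3-N1 rises to a triple bond. The chain also bears formal charges as drawn, minus on N8 and plus on N1, whereas the reactant and dinitrogen bear none.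

Count the atoms of the old ring once more: three stay in the chain and two leave as dinitrogen. One molecule goes in and two come out. The path from the saddle point connects these two ends, the reactant on one side and the pair of products on the other. The question now is where on that path the saddle point stands, judged by C3-N4 and N8-N6.

A bond's progress is the share made of its change in Wiberg bond order from end to end of the path; the energies, electronic, in the gas phase, at B3LYP-D3(BJ)/def2-SVP, count from the minimum at the reactant end of the path. The barrier comes to 39.3 kcal/mol, the reaction energy to +18.4 kcal/mol. At the saddle point C3-N4 measures 1.78 Å (bond order 0.54) and N8-N6 measures 2.19 Å (bond order 0.31). 68%: so far, on the mean, the two breaking bonds have come at the saddle point; over 74 steps of the class, computed alike, the median is 68%, and the middle eight tenths run from 67% to 71%: this step lies at that median. Halved at the median of their reaction energies, +20.4 kcal/mol, these steps show a median of 68% at the saddle points of the less uphill half and of 69% in the other half: in this class the two halves do not part clearly; this step is of the less uphill half. Over 87 classes computed alike the classes' saddle points lie at a median of 27% in the most downhill third of the classes, by their median reaction energies (-107.9 kcal/mol to -31.5 kcal/mol), of 39% in the middle third and of 51% in the third at the uphill end (-9.5 kcal/mol to +39.7 kcal/mol); this step's class, at +20.4 kcal/mol, stands in the last third; for related steps textbooks know this direction, the more downhill the earlier the saddle point, as the Hammond postulate.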